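Take the step as drawn, and you can read off which groups sit on or next to its reacting atoms: `C[C:4](C)=[O+:9][O-:2].COCC1([SH:5])CC1>>COCC1([S:5][C:4](C)(C)[O:9][OH:2])CC1`. The step drawn here, read from left to right, is an addition of the S-H bond of a single thiol molecule across a carbonyl oxide, computed in the gas phase. What sits on the carbonyl oxide? C4 carries two methyl groups and a double bond to O9, and O9, formally positive, is bonded to O2, formally negative. And the thiol? You see a molecule built on a three-membered carbon ring. One ring carbon holds S5, which bears H5, and that same ring carbon also holds a methoxymethyl group. What stands on the other side of the arrow? One molecule, a hydroperoxide, with no formal charges on it. Which bonds are new there? Two of them: C4-S5 forms, linking the thiol's sulfur to the carbon of the carbonyl oxide, and O2-H5 forms at the end of the oxygen chain. Which bond is gone? S5-H5 breaks, and H5 passes from S5 to O2. C4-O9 drops to a single bond. In the product, S5 stands between the ring carbon and C4, O9 stands between C4 and O2, and C4 has four single bonds. All energies are electronic energies in the gas phase; reaction energies are differences between the separate, relaxed molecules of the two sides; the two levels differ in how the energy is computed, not in the structures: the geometries are those of B3LYP-D3(BJ)/def2-SVP. At M06-2X/def2-TZVP this step's reaction energy is -47.9 kcal/mol; at ωB97M-V/def2-TZVP it is -46.4 kcal/mol, a shift of +1.5 kcal/mol. Among the 92 steps counted for this class, the median shift is +0.9 kcal/mol, with eight of ten between +0.7 kcal/mol and +1.2 kcal/mol; among those counted, this step lies over that span. Given a further step of the class, add 0.9 kcal/mol to its reaction energy at M06-2X/def2-TZVP to estimate the one at ωB97M-V/def2-TZVP; 0.3 kcal/mol is the margin, as far as that span reaches from the median; what the margin covers is the shift's spread among the counted steps, not the error of either level. Worked on this step, -47.9 kcal/mol plus 0.9 kcal/mol makes -47.0 kcal/mol; at ωB97M-V/def2-TZVP the calculation gives -46.4 kcal/mol; the difference, 0.6 kcal/mol, is outside the margin; without the median shift the two values lie 1.5 kcal/mol apart.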